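What can a forecaster know before any calculation? It has the two structures, the bonds that change, the level and the medium, and every number lies beyond its view. The step as drawn runs `C[C:3](=[O:7])/[CH:9]=[C:2](/Cl)[CH3:6]>>C/[C:3]([OH:7])=[CH:9]/[C:2](Cl)=[CH2:6]`.

The step drawn here, read from left to right, is a [1,5] sigmatropic shift of hydrogen from a methyl group, cis to the carbonyl group, to the oxygen of an enone or enal, giving a dienol.

What can be read off the drawing? C3 carries the carbonyl oxygen O7 and a methyl group. C9 joins C3 to C2, and C2 carries the chlorine and the methyl carbon C6. H6 stands on C6 in the reactant and on O7 in the product, so H6-C6 breaks and H6-O7 forms. In the same step C3-O7 drops to a single bond, and C2-C9 drops to a single bond. C9-C3 rises to a double bond, and C6-C2 rises to a double bond. The drawing leaves two things open: the height of the climb, and the place of H6 at its top.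

The forecaster reasoned that H6 would have to be shared between a carbon and an oxygen while the double bonds shifted. It thought that nothing would assist the transfer, and it judged the step costly. The forecaster inferred that the dienol would be less stable than the ketone. It reasoned that the step would therefore run uphill. An uphill step should place the transition state toward the product side. The forecaster pictured the carbon-hydrogen bond as considerably stretched, and it pictured the oxygen-hydrogen bond as already fairly short. The forecaster concluded that the transition state would be late. It guessed a figure for the barrier and a distance for each of H6-C6 and H6-O7.

Each of these claims needs its own number, and energy comes first. What separates the two ends of the step, and what stands between them? What follows is electronic energy at ωB97M-V/def2-TZVP on geometries from B3LYP-D3(BJ)/def2-SVP in the gas phase, with each barrier counted from the reactant at its lowest located minimum, wherever nothing else is named. For the whole step the calculation arrives at a reaction energy that comes to 10.4 kcal/mol between the reactant and the product, each at its lowest located minimum, in electronic energy at ωB97M-V/def2-TZVP//B3LYP-D3(BJ)/def2-SVP in the gas phase. The computed path has a barrier that comes to 29.9 kcal/mol above the reactant at its lowest located minimum, in electronic energy at ωB97M-V/def2-TZVP//B3LYP-D3(BJ)/def2-SVP in the gas phase. The blind forecast of 37.0 kcal/mol for the barrier in electronic energy above the reactant at its lowest located minimum at ωB97M-V/def2-TZVP//B3LYP-D3(BJ)/def2-SVP in the gas phase came out 7.1 kcal/mol too high.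

An energy leaves open where H6 stands at the top of the climb. What is its distance from each partner? Take the bond that breaks. The path begins with an H6-C6 distance of 1.10 Å at the reactant end of the path and reaches an H6-C6 distance of 1.41 Å at the transition state. The forecast of 1.45 Å for H6-C6 came out 0.04 Å too long, which counts as a hit.

Now the bond that forms. The optimised product supplies the reference, an H6-O7 distance of 0.97 Å at the product end of the path, and the saddle point has an H6-O7 distance of 1.24 Å at the transition state. The forecast of 1.20 Å for H6-O7 came out 0.04 Å too short, which counts as a hit.

Distances alone leave a question open, and a second measure has to be defined. By bond order is meant the Wiberg bond order in the IAO basis, by charge the IAO charge, at B3LYP-D3(BJ)/def2-SVP. Does anything interrupt the path between its two ends? The path runs in one stage. What kind of motion carries H6 across? The saddle point has a single imaginary frequency of 1722i cm-1. Which bond does that motion stretch? Of the stretching of the two forming and breaking bonds in the imaginary mode, H6-O7 makes up 53%.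

Does H6 carry the same charge along the way? The reactant end has 0.18 e on H6 at the reactant end of the path, and the saddle point has 0.27 e on H6 at the transition state. The atom it leaves needs the same check, and the calculation has -0.41 e on C6 at the reactant end of the path and -0.47 e on C6 at the transition state. The atom that receives it shows -0.42 e on O7 at the reactant end of the path and -0.42 e on O7 at the transition state.

What of the bonds in the carbon and oxygen frame? On the side of the methyl carbon the saddle point has C6-C2 with a bond order of 1.37 and C2-C9 with a bond order of 1.39. On the carbonyl side stand C9-C3 with a bond order of 1.34 and C3-O7 with a bond order of 1.42.

That leaves the two bonds to H6, the ones that decide how to describe the saddle point. The calculation assigns H6-C6 with a bond order of 0.42 and H6-O7 with a bond order of 0.43. How far has each come from its starting value? H6-C6 stands at 56% of its change in bond order, and H6-O7 stands at 51% of its change in bond order. On average the two forming and breaking bonds stand at 54% of their change in bond order.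

Now the look of the saddle point as a whole: the blind forecast that the transition state would be late does not hold: the saddle point is central.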